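`CO[C:9]([O:4][C@@H:8](C(C)=O)[CH:2]=[CH2:7])=[CH2:3]`

An acetyl group sits on C8 and a methoxy group on C9, the two carbons bonded to O4, in the reaction `CO[C:9]([O:4][C@@H:8](C(C)=O)[CH:2]=[CH2:7])=[CH2:3]>>CO[C:9](=[O:4])[CH2:3][CH2:7]/[CH:2]=[CH:8]\C(C)=O`. The step drawn here, read from left to right, is a Claisen-type [3,3]-sigmatropic rearrangement of an allyl vinyl or allyl aryl ether, sulfide or amine. In the reactant, C9 carries three substituents: the methoxy group, O4, and the terminal methylene carbon C3, which is joined to C9 by a double bond. O4 links C9 to C8, a stereocentre that bears one hydrogen, the acetyl group and a vinyl group. The inner carbon of that vinyl group is C2, and its terminal methylene carbon is C7. The reacting atoms therefore form an open chain, C3, C9, O4, C8, C2, C7, with a carbon-carbon double bond at each end and the oxygen in the middle of the chain's single bonds. At the saddle point these six atoms form a ring with a chair shape. One bond forms and one breaks in this step. C3-C7 forms, joining the two terminal methylene carbons, and O4-C8 breaks. C9-O4 rises to a double bond, and so does C8-C2, while C3-C9 drops to a single bond, as does C2-C7. The methoxy group and the acetyl group keep their own bonds to C9 and C8. New in the product `CO[C:9](=[O:4])[CH2:3][CH2:7]/[CH:2]=[CH:8]\C(C)=O` are a methyl ester at C9, with O4 as its carbonyl oxygen, two adjacent methylene groups at C3 and C7, and a double bond drawn cis between C2 and C8. C8 now bears the acetyl group, one hydrogen and that double bond, and it is no longer a stereocentre. Counted from the reactant at its lowest located minimum: electronic energies, gas phase, geometries from B3LYP-D3(BJ)/def2-SVP throughout. Between B3LYP/def2-SVP and B3LYP-D3(BJ)/def2-SVP this step's barrier moves by -2.8 kcal/mol: from 23.0 kcal/mol to 20.2 kcal/mol. Eight of ten of the 2,091 steps of its class computed alike show a move between -5.2 kcal/mol and -1.6 kcal/mol, with a median of -3.3 kcal/mol: this step lies inside that span. What to allow for on a next step of this class computed alike: 1.9 kcal/mol around the barrier at B3LYP/def2-SVP with the class's median added, as in eight of ten or more of these steps. Held against this step: the sum, 19.7 kcal/mol, lies 0.5 kcal/mol from the barrier at B3LYP-D3(BJ)/def2-SVP, 20.2 kcal/mol: inside the allowance.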